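`C[n:1]1[n:9][n:5][c:7](-c2ccco2)[n:6]1`

A methyl group sits on N1 and a furan ring sits on C7. The ring that carries them is five-membered, with four nitrogens and one carbon. Its atoms run N1, N9, N5, C7, N6 and back to N1, so N1 and C7 both have N6 as a neighbour.

The reaction as drawn is `C[n:1]1[n:9][n:5][c:7](-c2ccco2)[n:6]1>>C[N-:1][N+:6]#[C:7]c1ccco1.[N:9]#[N:5]`. The step drawn here, read from left to right, is a loss of dinitrogen from a 2,5-disubstituted tetrazole to a nitrile imine.

In the drawing C7-N5 and N1-N9 break, N9 and N5 leave as dinitrogen, and N1 and C7 stay joined through N6. The drawn product has a formal negative charge on N1, a formal positive charge on N6 and a triple bond from N6 to C7.

The forecaster reasoned that two bonds would have to break ahead of the full triple bond in dinitrogen, and that the ring would give up its stabilization on the way. It thought the furan ring should help a little, and it judged the methyl group to help only weakly. It expected a step that would need strong heating, and it judged a generic estimate of the barrier to be close enough.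

The forecaster argued that N1-N9 would be the weaker bond because lone pairs flank it. It reasoned that N1-N9 should therefore stretch first and that C7-N5 should lag on the same descent. It thought conjugation with the furan ring should support C7-N5.

An electronically uphill step should place the transition state past the midpoint. The forecaster thought the ring's stabilization would begin to go early, and it concluded that the transition state would be central. The forecaster pictured one saddle and a continuous descent, and it concluded that the path would run in one stage.

The level is B3LYP-D3(BJ)/def2-SVP in the gas phase and the energies are given in electronic energy, unless something else is named; a barrier is counted from the minimum at the reactant end of the path. Bond orders are Wiberg bond orders in the IAO basis.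

Where does the transition state lie? The transition state lies at 53% of the stretch of the path in which the bonds change. At that point C7-N5 and N1-N9 are the bonds to read. At 53% of the stretch of the path in which the bonds change the electronic energy at B3LYP-D3(BJ)/def2-SVP in the gas phase is 43.7 kcal/mol above the minimum at the reactant end of the path, with C7-N5 at 1.81 Å (bond order 0.53), N1-N9 at 2.10 Å (0.37). The blind forecast that the transition state would be central does not hold: judged by how far the bond changes have come at the transition state, 66% on average (under 40% early, over 60% late), the transition state is late; the per cent of the stretch says where it lies on the way, which is another measure.

How high is the climb? The calculation arrives at a barrier in electronic energy above the minimum at the reactant end of the path at ωB97M-V/def2-TZVP//B3LYP-D3(BJ)/def2-SVP in the gas phase that comes to 51.3 kcal/mol. Beside it stands a barrier in electronic energy above the minimum at the reactant end of the path at B3LYP-D3(BJ)/def2-SVP in the gas phase that comes to 43.7 kcal/mol. The blind forecast of 43.0 kcal/mol for the barrier in electronic energy above the minimum at the reactant end of the path at B3LYP-D3(BJ)/def2-SVP in the gas phase came out 0.7 kcal/mol too low, which counts as a hit.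

Do the two bonds change together or one after the other? N1-N9 reaches half of its change at 32% of the stretch of the path in which the bonds change, and C7-N5 reaches half of its change at 47% of that stretch. The blind forecast that N1-N9 would change before C7-N5 along the path has the numbers leaning in its favour: they put N1-N9 ahead, though not by enough on every measure for a firm call.

As for the shape of the path, the forecast that the path would run in one stage holds: the path runs in one stage.

The next point to look at keeps C7-N5 and N1-N9 in view. At 99% of the stretch of the path in which the bonds change the electronic energy at B3LYP-D3(BJ)/def2-SVP in the gas phase is 29.3 kcal/mol above the minimum at the reactant end of the path, with C7-N5 at 2.43 Å (bond order 0.08), N1-N9 at 2.53 Å (0.07).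

At 99% of that stretch the path is not yet at its end: the energy there lies 7.7 kcal/mol above the minimum at the product end of the path. The step has a reaction energy of 21.6 kcal/mol in electronic energy between the minima at the two ends of the path at B3LYP-D3(BJ)/def2-SVP in the gas phase.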